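`CC#[C:9][O:2]C.O=[C:8]=[O:7]`

Which of the bonds C8-O2, O7-C9, O2-C9 and C8-O7 have to be made, and which broken, in `CC#[C:9][O:2]C.O=[C:8]=[O:7]>>CC#[C:9][O:7][C:8](=O)[O:2]C`? In this step two carbon-oxygen bonds form, a carbon-oxygen bond breaks and a carbon-oxygen double bond becomes a single bond; the steps of its class, steps that start from two molecules, taken from a public data set and computed anew, all share this pattern of bonds between the same elements. In the steps of one class the same bonds change and the same ones share an atom; the members have at most 10 non-hydrogen atoms.

What are the two molecules? One is an alkyne that carries a methoxy group. C9 is one end of its triple bond: it is singly bonded to O2, and O2 bears a methyl group. The other end of the triple bond bears a methyl group as well. The partner is carbon dioxide, whose central carbon C8 is doubly bonded to O7 and to a further oxygen.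

What happens to the labelled atoms? C8-O2 forms and O7-C9 forms in the same step in which O2-C9 breaks and C8-O7 drops to a single bond.

How are the reacting atoms linked at the saddle point? C9, O2, C8 and O7 form a ring of four atoms there, with O2 between C9 and C8, and O7 between C8 and C9.

What is new in the product? It is a carbonate. C8 now bears three oxygens: O2 with its methyl group, O7, and a doubly bonded oxygen. C9, still part of the triple bond, now bears O7 in place of O2.

Electronic energies in the gas phase, barriers from the separated molecules; both levels on geometries from B3LYP-D3(BJ)/def2-SVP. This step's barrier reads 73.8 kcal/mol at M06-2X/def2-TZVP and 71.7 kcal/mol at ωB97M-V/def2-TZVP, a move by -2.1 kcal/mol. Over 102 steps of the class, computed alike, that change has a median of -2.1 kcal/mol; its middle eight tenths run from -3.4 kcal/mol to -1.1 kcal/mol: this step lies inside that span. For a next step computed alike expect the barrier at ωB97M-V/def2-TZVP within 1.3 kcal/mol of its barrier at M06-2X/def2-TZVP plus the class's median: it held in eight of ten or more of these steps. Taken as it is, this step's barrier at M06-2X/def2-TZVP misses the one at ωB97M-V/def2-TZVP by 2.1 kcal/mol; the class's median added gives a sum of 71.7 kcal/mol, 0.0 kcal/mol away: within the allowance. The 102 steps counted include this step.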